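In `[CH2:6]=[S+:2][O-:9].C[C:5](C)=[CH:4]C(F)(F)F>>C[C:5]1(C)[CH2:6][S:2][O:9][C@@H:4]1C(F)(F)F` two bonds form, C6-C5 and O9-C4, while C6-S2 drops to a single bond and C5-C4 drops to a single bond. The step drawn here, read from left to right, is a 1,3-dipolar cycloaddition of a sulfine (a thiocarbonyl oxide) to an alkene. Every atom of the two reactants is found in the product, and nothing is lost along the way.

The sulfine `[CH2:6]=[S+:2][O-:9]` is a chain of three atoms. The methylene carbon C6 is doubly bonded to S2, and S2 is singly bonded to O9. As drawn, S2 carries the formal positive charge and O9 the formal negative charge. C6 bears two hydrogens and no other group. The two ends of this chain, C6 and O9, are the atoms that take up new partners.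

The alkene `C[C:5](C)=[CH:4]C(F)(F)F` supplies C5 and C4, joined by its double bond. Its two ends carry different groups. C5 bears two methyl groups and no hydrogen. C4 bears one hydrogen and a trifluoromethyl group, so the carbon that holds the three fluorine atoms stands directly next to a reacting atom.

The connections drawn in the product pair these ends in one particular way. The methylene end C6 binds C5, the carbon with the two methyl groups, and O9 binds C4, the carbon with the trifluoromethyl group. The product `C[C:5]1(C)[CH2:6][S:2][O:9][C@@H:4]1C(F)(F)F` is a saturated ring of five atoms, running from C5 to C6, S2, O9 and C4 and back to C5. Both formal charges are gone from this structure. S2 now has two neighbours, C6 and O9, and S2-O9 is drawn as a single bond in the sulfine and in the product alike. C5 is bonded to four carbon atoms: its two methyl groups, C6 and C4. C4 is bonded to O9, C5, the trifluoromethyl group and its hydrogen, and it is drawn as a stereocentre with a defined configuration. The bonds within the methyl groups and the trifluoromethyl group are the same on both sides of the arrow.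

At the saddle point the reacting atoms C6, S2, O9, C4 and C5 form a ring of five atoms, and the transition state is the exo one.

At B3LYP-D3(BJ)/def2-SVP in the gas phase: electronic energies, counted from the complex of the two partners; a bond's progress is the share made of its change in Wiberg bond order between the path's two ends. The step has a barrier of 20.0 kcal/mol and a reaction energy of -34.8 kcal/mol. The saddle point in numbers: C6-C5 2.17 Å (bond order 0.40) and O9-C4 2.20 Å (bond order 0.32). The 299 steps of its class, computed alike, have a median of 37% for how far the two forming bonds have come at the saddle point, and eight of ten lie between 33% and 39%; here it is 36% on the mean: this step lies inside that span. Of these steps the half with a reaction energy of -30.6 kcal/mol or under has its saddle points at a median of 36%, the other half at 38%: in this class the bonds have come less far at the saddle points of the more downhill steps; this step is of the more downhill half. Three classes computed alike, in the order of their median reaction energies, each with that median and with the median of how far the bonds have come at its saddle points: a 1,3-dipolar cycloaddition of a nitrile ylide to an alkene, 166 steps: -61.9 kcal/mol, 23%; this step's class, 299 steps: -30.6 kcal/mol, 37%; a retro-hetero-Diels-Alder loss of carbon dioxide from a 3,6-dihydro-2-pyranone to a diene, 409 steps: -0.4 kcal/mol, 53%. Within 4 points of the median of this step's class: there lie eight of ten or more of its steps, and so much a next step of the class has to allow for; less far the more downhill that next step is. A basis as small as def2-SVP describes oxidised sulfur poorly. On the same geometries the more reliable ωB97M-V/def2-TZVP gives this step a barrier of 28.3 kcal/mol and a reaction energy of -29.0 kcal/mol. At ωB97M-V/def2-TZVP the median reaction energy for this step's class would be about -27 kcal/mol in place of -30.6 kcal/mol. At ωB97M-V/def2-TZVP the median reaction energy for the 1,3-dipolar cycloaddition of a nitrile ylide to an alkene would be about -70 kcal/mol in place of -61.9 kcal/mol.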